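How high is the barrier to this ring closure, and what does its transition state look like?

Let us begin with what the forecaster had in front of it: the drawn structures and the list of bonds that change, with no number of the calculation in sight. The step is `C/[N:1]=[C:9](\c1ccccc1F)[N:8]=[N+:7]=[N-:5]>>C[n:1]1[c:9](-c2ccccc2F)[n:8][n:7][n:5]1`. The step drawn here, read from left to right, is an azide-tetrazole ring closure. Read the reactant atom by atom. N1 carries the methyl group and a double bond to C9. C9 also carries the fluorophenyl ring and N8. N8, N7 and N5 make up the azide chain, with a formal plus charge on N7 and a formal minus charge on N5. The one bond that forms is N1-N5, and no bond breaks. The other bonds on the list, C9-N8, N1-C9 and N7-N5, stay in place and change their order, as does N8-N7. For N7-N5 the change is in the computed order, since it stays a double bond in the product's Kekulé form. The product has a five-membered ring of four nitrogens and one carbon.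

Now follow the reasoning from those structures. The forecaster pictured the lone pair on N1 attacking N5, the end of the azide chain. The forecaster judged that this lone pair would already point toward the chain, and that a low-cost rotation about C9-N8 would bring N5 near N1. It reasoned that the barrier would come almost entirely from bending the linear azide toward N1 and from the stabilisation the azide would give up before the ring gained its own. It reasoned that the effects of the methyl group and the fluorophenyl ring would roughly cancel. It expected a strongly exothermic closure, and it reasoned that such a closure should have its transition state roughly midway. It judged that bond formation would be well under way with the ring short of its final geometry. From there the forecaster inferred a value for the barrier and a value for N1-N5, and it called the transition state central.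

Now the calculation, one item at a time. Unless something else is named, an energy here is an electronic energy at ωB97M-V/def2-TZVP on geometries from B3LYP-D3(BJ)/def2-SVP in the gas phase, and a barrier is counted from the reactant at its lowest located minimum. The path has a single stage. The calculation links the two ends of the step by a reaction energy of -23.5 kcal/mol in electronic energy between the separate, relaxed molecules of the two sides at ωB97M-V/def2-TZVP//B3LYP-D3(BJ)/def2-SVP in the gas phase. Between those ends stands the saddle point, and the climb to it comes out as a barrier in electronic energy above the reactant at its lowest located minimum at ωB97M-V/def2-TZVP//B3LYP-D3(BJ)/def2-SVP in the gas phase that comes to 14.0 kcal/mol. The blind forecast of 19.0 kcal/mol for the barrier in electronic energy above the reactant at its lowest located minimum at ωB97M-V/def2-TZVP//B3LYP-D3(BJ)/def2-SVP in the gas phase came out 5.0 kcal/mol too high.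

Next comes the new bond, where the optimised structures show N1-N5 at 1.35 Å at the product end of the path and N1-N5 at 2.19 Å at the transition state. The forecast of 2.05 Å for N1-N5 came out 0.14 Å too short, which counts as a hit.

To look inside the saddle point we need charges and bond orders. The charges are IAO charges and the bond orders are of Wiberg's kind, in the IAO basis, at B3LYP-D3(BJ)/def2-SVP. Take the two atoms that become bonded to each other. The calculation sets N1 with a charge of -0.31 e at the reactant end of the path beside N1 with a charge of -0.24 e at the transition state. Its partner shows N5 with a charge of -0.13 e at the reactant end of the path beside N5 with a charge of -0.07 e at the transition state.

Then the bond orders, taken around the ring. The two bonds at N5 appear as N1-N5 with a bond order of 0.32 and N7-N5 with a bond order of 2.21. The two bonds at C9 appear as C9-N8 with a bond order of 1.09 and N1-C9 with a bond order of 1.75. N1-N5 stands at 23% of its change in bond order. The blind forecast that the transition state would be central does not hold: the saddle point is early.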